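We start with the bonds to make in `Br[c:2]1o[cH:4][cH:6][cH:5]1.FC(F)[CH:8]=[O:9]>>FC(F)[C@@H:8]1[C@H:4]2O[C@:2](Br)([CH:5]=[CH:6]2)[O:9]1`: C4-C8 forms and C2-O9 forms. The drawing cuts no atom from its neighbour. What gives way is multiple bonding: C8-O9 drops to a single bond, C4-C6 drops to a single bond, C5-C2 drops to a single bond, and C6-C5 rises to a double bond. The step drawn here, read from left to right, is a hetero-Diels-Alder reaction of a diene with a heterodienophile.

Let us read the atoms off the board. C2 carries the bromine and is joined to C5 and to the ring oxygen. C4 sits on the other side of that oxygen and carries a hydrogen. C8 carries the difluoromethyl group and is doubly bonded to O9 in the second molecule.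

We locate the saddle point and the minima on both sides at B3LYP-D3(BJ)/def2-SVP. At the saddle point the reacting atoms form a ring of six atoms, and its shape is endo. Every other level is a single point on those geometries. How high is the barrier at the geometry's own level? What does each single point give? How far does each stand from the geometry's own level? And on which side of zero does the reaction energy land?

For the board, unless something else is named, barriers are counted from the separated molecules and given in electronic energy, in the gas phase, at B3LYP-D3(BJ)/def2-SVP. We begin with the geometry's own level, where the calculation arrives at a 15.4 kcal/mol barrier at B3LYP-D3(BJ)/def2-SVP in the gas phase, in electronic energy, above the separated molecules. Next on the board we write a 20.6 kcal/mol barrier at B3LYP/6-31G(d)//B3LYP-D3(BJ)/def2-SVP in the gas phase, in electronic energy, above the separated molecules. Then comes an 18.7 kcal/mol barrier at M06-2X/def2-TZVP//B3LYP-D3(BJ)/def2-SVP in the gas phase, in electronic energy, above the separated molecules. The board then takes a 17.4 kcal/mol barrier at ωB97M-V/def2-TZVP//B3LYP-D3(BJ)/def2-SVP in the gas phase, in electronic energy, above the separated molecules. Beside it we write a 20.5 kcal/mol barrier at ωB97X-D/def2-TZVP//B3LYP-D3(BJ)/def2-SVP in the gas phase, in electronic energy, above the separated molecules.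

Now the reaction energies, in the same order of levels. The geometry's own level has a -1.1 kcal/mol reaction energy at B3LYP-D3(BJ)/def2-SVP in the gas phase, in electronic energy, between the separate, relaxed molecules of the two sides. The single points continue with a 3.1 kcal/mol reaction energy at B3LYP/6-31G(d)//B3LYP-D3(BJ)/def2-SVP in the gas phase, in electronic energy, between the separate, relaxed molecules of the two sides. Then we have a -3.5 kcal/mol reaction energy at M06-2X/def2-TZVP//B3LYP-D3(BJ)/def2-SVP in the gas phase, in electronic energy, between the separate, relaxed molecules of the two sides. Under that stands a -5.4 kcal/mol reaction energy at ωB97M-V/def2-TZVP//B3LYP-D3(BJ)/def2-SVP in the gas phase, in electronic energy, between the separate, relaxed molecules of the two sides. The column closes with a -0.8 kcal/mol reaction energy at ωB97X-D/def2-TZVP//B3LYP-D3(BJ)/def2-SVP in the gas phase, in electronic energy, between the separate, relaxed molecules of the two sides.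

Now we return to the barrier and set each single point against the geometry's own level, keeping that order. From B3LYP-D3(BJ)/def2-SVP to B3LYP/6-31G(d)//B3LYP-D3(BJ)/def2-SVP the barrier, counted from the separated molecules, rises by 5.2 kcal/mol; both barriers are in electronic energy in the gas phase. Next, from B3LYP-D3(BJ)/def2-SVP to M06-2X/def2-TZVP//B3LYP-D3(BJ)/def2-SVP the barrier, counted from the separated molecules, rises by 3.3 kcal/mol; both barriers are in electronic energy in the gas phase. Then, from B3LYP-D3(BJ)/def2-SVP to ωB97M-V/def2-TZVP//B3LYP-D3(BJ)/def2-SVP the barrier, counted from the separated molecules, rises by 2.0 kcal/mol; both barriers are in electronic energy in the gas phase. And on the board's last line, from B3LYP-D3(BJ)/def2-SVP to ωB97X-D/def2-TZVP//B3LYP-D3(BJ)/def2-SVP the barrier, counted from the separated molecules, rises by 5.1 kcal/mol; both barriers are in electronic energy in the gas phase.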